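What stands on the page before any energy is asked for? The step as drawn is `Br[C:9]([CH:8]=[CH2:2])=[CH2:4].O=[N+]([O-])/[CH:7]=[CH:6]/C(F)(F)F>>O=[N+]([O-])[C@H:7]1[CH2:4][C:9](Br)=[CH:8][CH2:2][C@@H:6]1C(F)(F)F`. Bromine sits on C9, an inner carbon bonded to C8 and to C4. C2 and C4 are the two methylene ends of that molecule, and so C4 is the reacting atom beside the bromine-bearing carbon. Of the two doubly bonded carbons in the other molecule, C7 bears the nitro group and C6 bears the trifluoromethyl group. C2-C6 forms and C4-C7 forms, so a ring of six atoms closes. C2-C8 drops to a single bond, C9-C4 drops to a single bond, C6-C7 drops to a single bond, and C8-C9 rises to a double bond.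

The step drawn here, read from left to right, is a Diels-Alder reaction.

The bonds are settled by the drawing; the barrier is still open. One saddle point can be quoted as several numbers, so which kind of energy is meant, and counted from where? The convention comes before the figure: unless something else is named, barriers are counted from the separated molecules and given in electronic energy, in the gas phase, at ωB97M-V/def2-TZVP//B3LYP-D3(BJ)/def2-SVP. The calculation assigns the saddle point a 13.1 kcal/mol barrier in electronic energy above the separated molecules at ωB97M-V/def2-TZVP//B3LYP-D3(BJ)/def2-SVP in the gas phase.

Is that bare figure enough? Zero-point energy is the vibrational energy that a molecule retains even at absolute zero. With that term included, the saddle point carries a 14.7 kcal/mol barrier in electronic energy with zero-point energy above the separated molecules at ωB97M-V/def2-TZVP//B3LYP-D3(BJ)/def2-SVP in the gas phase. And the thermal terms? Next comes a 14.0 kcal/mol barrier in enthalpy above the separated molecules at ωB97M-V/def2-TZVP//B3LYP-D3(BJ)/def2-SVP in the gas phase.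

Free energy has to be specified before it can be quoted. The harmonic treatment yields a 28.9 kcal/mol barrier in free energy (harmonic, 1 atm) above the separated molecules at ωB97M-V/def2-TZVP//B3LYP-D3(BJ)/def2-SVP in the gas phase. Does the handling of the low modes change the answer? Handled the other way, the same saddle point carries a 29.5 kcal/mol barrier in free energy (low modes after Grimme, 1 atm) above the separated molecules at ωB97M-V/def2-TZVP//B3LYP-D3(BJ)/def2-SVP in the gas phase. And the standard state? With the harmonic modes, the switch brings a 27.0 kcal/mol barrier in free energy (harmonic, 1 M) above the separated molecules at ωB97M-V/def2-TZVP//B3LYP-D3(BJ)/def2-SVP in the gas phase. With the low modes treated as before, it brings a 27.6 kcal/mol barrier in free energy (low modes after Grimme, 1 M) above the separated molecules at ωB97M-V/def2-TZVP//B3LYP-D3(BJ)/def2-SVP in the gas phase.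

Which zero, though? Two partners offer two candidates, the separated molecules and the complex they form, and how far apart do these lie? Counted from the complex of the two partners the barrier in electronic energy at B3LYP-D3(BJ)/def2-SVP in the gas phase is 4.9 kcal/mol higher than counted from the separated molecules. One caution: in a basis of this size each partner borrows the other's basis functions once the two are close, which lowers the complex and the transition state by a few kcal/mol against the separated molecules (basis-set superposition). The second count gives the saddle point a 15.7 kcal/mol barrier in electronic energy above the complex of the two partners at ωB97M-V/def2-TZVP//B3LYP-D3(BJ)/def2-SVP in the gas phase. The same complex also yields an 18.8 kcal/mol barrier in free energy (low modes after Grimme, 1 M) above the complex of the two partners at ωB97M-V/def2-TZVP//B3LYP-D3(BJ)/def2-SVP in the gas phase.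

Where does the step lead? The calculation finds a reaction energy of -52.4 kcal/mol in electronic energy between the minima at the two ends of the path at ωB97M-V/def2-TZVP//B3LYP-D3(BJ)/def2-SVP in the gas phase. The step also shows a reaction energy of -50.9 kcal/mol in electronic energy between the minima at the two ends of the path at B3LYP-D3(BJ)/def2-SVP in the gas phase.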